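Consider first what the two partners carry on their reacting atoms. In `[O+:8]([O-:9])=[CH2:2]` the methylene carbon C2 is doubly bonded to O8, which bears the formal positive charge, and O8 is singly bonded to the terminal O9, which bears the formal negative charge. C2 carries only hydrogen atoms. In `CO[C:3](OC)=[O:6]` the carbonyl carbon C3 is doubly bonded to O6 and holds two methoxy groups, so each of its neighbours is an oxygen atom. The product `CO[C:3]1(OC)[O:9][O:8][CH2:2][O:6]1` is a ring of five atoms, in which C3 still holds both methoxy groups and is now bonded to four oxygen atoms, while C2 stands between O6 and O8.

The bookkeeping can be read from these drawings. The bond C2-O6 forms, and the bond O9-C3 forms. The bond C2-O8 drops to a single bond, and O6-C3 drops to a single bond as well. The link between O8 and O9 is drawn single on both sides. In the calculation, the reacting atoms form a ring of five atoms at the transition state.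

Several things remain open. Does the ring close in one stage or through an intermediate? Where on the path does the transition state lie? How high is the barrier? And how far has each of the two new bonds come at a given point?

Two conventions are needed for what comes next: charges are IAO charges and bond orders are Wiberg bond orders in the IAO basis, and energies are given in electronic energy at B3LYP-D3(BJ)/def2-SVP in the gas phase, unless something else is named, and a barrier is counted from the complex of the two partners.

On the number of stages, the path has a single stage. The place to begin is the reactant end of the path, where the two contacts to watch are the one between the methylene carbon and the carbonyl oxygen and the one between the terminal oxygen and the carbonyl carbon: at 1% of the stretch of the path in which the bonds change the electronic energy at B3LYP-D3(BJ)/def2-SVP in the gas phase is 1.4 kcal/mol above the complex of the two partners, with C2-O6 at 2.33 Å (bond order 0.10), O9-C3 at 2.58 Å (0.05).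

The next matter is the position of the saddle point. According to the computed path, the transition state lies at 35% of the stretch of the path in which the bonds change, and judged by how far the bond changes have come, the transition state is early. The climb to it comes out as a 4.5 kcal/mol barrier in electronic energy above the complex of the two partners at B3LYP-D3(BJ)/def2-SVP in the gas phase. A single-point evaluation on the same geometries yields a 3.6 kcal/mol barrier in electronic energy above the complex of the two partners at ωB97M-V/def2-TZVP//B3LYP-D3(BJ)/def2-SVP in the gas phase.

How do the two new bonds progress beyond the saddle point? For the carbon-oxygen contact at the methylene end, C2-O6 reaches half of its change at 45% of the stretch of the path in which the bonds change. For the contact at the carbonyl carbon, O9-C3 reaches half of its change at 66% of that stretch. No further statement on their sequence is offered by the calculation.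

What remains is the product end of the path, where the lengths and bond orders of the two ring-closing bonds are again the quantities to inspect: at 96% of the stretch of the path in which the bonds change the electronic energy at B3LYP-D3(BJ)/def2-SVP in the gas phase is 20.6 kcal/mol below the complex of the two partners, with C2-O6 at 1.42 Å (bond order 0.93), O9-C3 at 1.60 Å (0.74).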